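Look at the molecule with me, `C[C:5](=O)[CH:3](N)[C:7](=[O:8])[NH2:6]`, and start with what is drawn. The central carbon C3 carries an amino group and a hydrogen. On one side of it sits the ketone carbon C5, which bears a methyl group and its own oxygen. On the other side sits the amide carbon C7, with the oxygen O8 and the nitrogen N6. The products are `N[CH:3]=[C:7]=[O:8]` and `C[C:5](=O)[NH2:6]`.

Which bonds must change to get there? C5-N6 forms. C3-C5 breaks. C7-N6 breaks. The atoms C3, C5, N6 and C7 make up a ring of four atoms in the transition state.

What would you say from the structures alone? A forecaster who saw no number tried. The forecaster reasoned that a transfer through four centres would be costly. It reasoned that the nitrogen lone pair would have to give up its amide character to attack C5. The forecaster thought that the amino group on C3 could help somewhat by pushing its lone pair into the developing ketene fragment. On the sequence, the forecaster expected the nitrogen to start bonding to C5 at the outset, and it expected C7-N6 to weaken in that same opening portion. The forecaster pictured the cleavage of C3-C5 as coming at the end. The path would therefore run through one transition state in two recognisable stages. The forecaster judged that the ketene product would be a high-energy species, so that the saddle would sit toward the product side.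

Now walk along the path. Two conventions come in here. On energies: unless something else is named, an energy here is an electronic energy at B3LYP-D3(BJ)/def2-SVP in the gas phase, and a barrier is counted from the minimum at the reactant end of the path. On bonds: by bond order is meant the Wiberg bond order in the IAO basis, by charge the IAO charge.

Where do the three bonds of the ring stand at a point in the opening part of the stretch? Watch the nitrogen and its two carbon neighbours: 25% into the stretch of the path in which the bonds change, the electronic energy at B3LYP-D3(BJ)/def2-SVP in the gas phase stands at 52.5 kcal/mol above the minimum at the reactant end of the path; C5-N6 is 1.94 Å long (bond order 0.32), C3-C5 is 1.97 Å long (0.61), C7-N6 is 1.45 Å long (0.96).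

Where is the top? The calculation places it like this: the transition state lies at 38% of the stretch of the path in which the bonds change. How high is it? The calculation gives a barrier of 60.5 kcal/mol in electronic energy above the minimum at the reactant end of the path at B3LYP-D3(BJ)/def2-SVP in the gas phase. Beside it stands a barrier of 63.1 kcal/mol in electronic energy above the minimum at the reactant end of the path at ωB97M-V/def2-TZVP//B3LYP-D3(BJ)/def2-SVP in the gas phase. On the height, the blind forecast of 58.0 kcal/mol for the barrier in electronic energy above the minimum at the reactant end of the path at B3LYP-D3(BJ)/def2-SVP in the gas phase came out 2.5 kcal/mol too low.

Go past the top and look at the same three bonds again, with an eye on what still holds N6 to C7: 51% into the stretch of the path in which the bonds change, the electronic energy at B3LYP-D3(BJ)/def2-SVP in the gas phase stands at 56.3 kcal/mol above the minimum at the reactant end of the path; C5-N6 is 1.54 Å long (bond order 0.82), C3-C5 is 2.42 Å long (0.18), C7-N6 is 1.61 Å long (0.69).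

How far along does each bond reach the midpoint of its own change? For the new bond, C5-N6 reaches half of its change at 39% of the stretch of the path in which the bonds change. For the two bonds that are given up, C3-C5 reaches half of its change at 33% of that stretch, and C7-N6 reaches half of its change at 56% of that stretch.

That leaves three verdicts. On the sequence: the blind forecast that C7-N6 would change before C3-C5 along the path has the numbers leaning against it: they put C3-C5 ahead, though not by enough on every measure for a firm call. On the place of the saddle: the forecast that the transition state would be late does not hold: judged by how far the bond changes have come, the transition state is central. On the form of the path: the forecast that the path would run in two stages does not hold: the path has a single stage.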